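Two reactions stand side by side, the propyl member `CCC[CH2:9][CH2:3][O:7][C:6](C)=[O:8]>>CCC[CH:9]=[CH2:3].C[C:6](=[O:7])[OH:8]` and the oxazol-2-yl member `C[C:6](=[O:8])[O:7][CH2:3][CH2:9]c1ncco1>>C[C:6]([OH:8])=[O:7].c1coc([CH:9]=[CH2:3])n1`. The two reactions shown share their class: either one, taken from left to right as drawn, is an ester pyrolysis (syn elimination of an acid from a carboxylic or carbonic ester).

One group separates the two structures: the substituent on C9, a propyl chain in the propyl member and an oxazol-2-yl ring of five atoms in the oxazol-2-yl member. The left-hand side of each reaction holds one molecule, an acetate ester in which O7 links the carbonyl carbon C6 to the methylene carbon C3, and C3 is bonded to C9. The right-hand side of each holds two molecules: acetic acid and an alkene that carries the group on C9. The same bonds change in both reactions. A new H9-O8 bond forms, while H9-C9 and C3-O7 are lost. C9-C3 rises to a double bond, O7-C6 rises to a double bond, and C6-O8 drops to a single bond. On both sides the changed group stands on C9, an atom whose bonds change. In the oxazol-2-yl member, the ring atom bonded to C9 is the carbon between the ring nitrogen and the ring oxygen.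

Both reaction energies are defined alike: the difference between the separate, relaxed molecules of the two sides, with the left-hand side subtracted; neither the kind of energy nor the medium changes: each number is an electronic reaction energy in the gas phase; a difference of 1.0 kcal/mol or less is too close to call; above that, the lower reaction energy is the more negative or less positive one; the same structures, those optimised at B3LYP-D3(BJ)/def2-SVP, are used at both levels. At M06-2X/def2-TZVP the reaction energy of the propyl member is 17.1 kcal/mol and that of the oxazol-2-yl member 15.9 kcal/mol; the difference comes to 1.2 kcal/mol, and the lower value belongs to the oxazol-2-yl member. At ωB97M-V/def2-TZVP the propyl member shows a reaction energy of 16.5 kcal/mol, the oxazol-2-yl member one of 16.1 kcal/mol; the two differ by 0.4 kcal/mol: too close to call. On paper, the oxazol-2-yl member's reaction forwards and the propyl member's backwards add up to an exchange, whose energy is the oxazol-2-yl member's reaction energy less the propyl member's. The propyl member's reaction energy shifts by -0.6 kcal/mol between M06-2X/def2-TZVP and ωB97M-V/def2-TZVP; the oxazol-2-yl member's shifts by +0.2 kcal/mol; with its sign, the difference is -1.2 kcal/mol before and -0.4 kcal/mol after the change, 0.8 kcal/mol apart. Within the class (153 counted pairs from 163 reactions), this change of level shifts a reaction energy by 0.3 kcal/mol and the difference within a pair by 0.2 kcal/mol, median sizes; in eight pairs out of ten the difference changes by at most 0.6 kcal/mol; ranking is possible at M06-2X/def2-TZVP for 79 pairs: at ωB97M-V/def2-TZVP the ranking comes out the same in 71, opposite in none, too close to call in 8; this pair is part of that count. Looking ahead to the next pair of this class, take the difference as it stands at M06-2X/def2-TZVP and use that value at ωB97M-V/def2-TZVP: eight pairs out of ten stay within 0.6 kcal/mol; the ranking is kept in 71 of 79 ranked pairs; one reaction energy alone shifts by 0.3 kcal/mol in the median, more than the 0.2 kcal/mol of a difference but short of double; the 0.6 kcal/mol reflects how the differences scatter, not how accurate either level is. In this pair the difference changes by 0.8 kcal/mol, outside the rule's 0.6 kcal/mol; and a ranking is possible at M06-2X/def2-TZVP (the oxazol-2-yl member lower) but not at ωB97M-V/def2-TZVP.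

How often such an estimate holds was counted on some computed cases of the class; for further cases it may hold less often.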